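At the reactant end of the path, two molecules are present and the new bonds of the ring do not exist yet: the azimine `C/N=[N+](\C)[N-]C(C)=O` and the alkyne `CC#COC`. The step as drawn, with labels on the reacting atoms, is `CC(=O)[N-:8]/[N+:5](C)=[N:3]/C.CO[C:1]#[C:7]C>>CO[C:1]1=[C:7](C)[N:3](C)[N:5](C)[N:8]1C(C)=O`. The step drawn here, read from left to right, is a 1,3-dipolar cycloaddition of an azimine to an alkyne.

The drawing alone settles the connectivity. The azimine is a chain of three nitrogen atoms. N8, at one end, carries the acetyl group and a formal negative charge; N5, in the middle, carries a methyl group and a formal positive charge; N3, at the other end, carries a methyl group and is joined to N5 by a double bond. In the alkyne, C1 bears the methoxy group, C7 bears a methyl group, and the two are joined by a triple bond. Two bonds form: N3-C7 and N8-C1. The two ends of the nitrogen chain thus take up the two alkyne carbons, N3-N5 drops to a single bond, and C7-C1 becomes a double bond. The drawn product holds a ring of five atoms, and its formal charges are gone. The drawing leaves open what the path itself looks like.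

Throughout this discussion, energies are given in electronic energy at B3LYP-D3(BJ)/def2-SVP in the gas phase and a barrier is counted from the complex of the two partners, unless something else is named. Likewise, bond orders are Wiberg bond orders in the IAO basis and charges are IAO charges.

Where does the transition state lie? The transition state comes at 36% of the stretch of the path in which the bonds change. How far have the forming bonds come there, counted in bond order? At the transition state the two forming bonds stand, on average, at 27% of their change in bond order; under 40% counts as early and over 60% as late, so it is early; the per cent of the stretch measures something else, the place on the way. The atoms to look at in this structure are N3 and C7, then N8 and C1. 36% of the way along the stretch of the path in which the bonds change, the electronic energy at B3LYP-D3(BJ)/def2-SVP in the gas phase lies 17.0 kcal/mol above the complex of the two partners; N3-C7 measures 2.17 Å (bond order 0.32), N8-C1 measures 2.32 Å (0.23).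

How high does this saddle point stand? The calculation gives a barrier that comes to 17.0 kcal/mol in electronic energy above the complex of the two partners at B3LYP-D3(BJ)/def2-SVP in the gas phase. Beside it stands a barrier that comes to 21.0 kcal/mol in electronic energy above the complex of the two partners at ωB97M-V/def2-TZVP//B3LYP-D3(BJ)/def2-SVP in the gas phase.

The path runs in one stage. On the product side of the transition state, the atoms to look at are again N3, C7, N8 and C1. 74% of the way along the stretch of the path in which the bonds change, the electronic energy at B3LYP-D3(BJ)/def2-SVP in the gas phase lies 8.0 kcal/mol below the complex of the two partners; N3-C7 measures 1.68 Å (bond order 0.86), N8-C1 measures 1.88 Å (0.66).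

The path goes on beyond the point at 74% of that stretch: the energy there is still 44.7 kcal/mol above the minimum at the product end of the path. The step carries a reaction energy that comes to -52.7 kcal/mol in electronic energy between the minima at the two ends of the path at B3LYP-D3(BJ)/def2-SVP in the gas phase.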